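Which bonds change? The drawing of the whole step answers that: `[CH3:7][CH2:5][NH:2][CH:6]=[O:3]>>[CH2:7]=[CH2:5].[H]/[N:2]=[CH:6]/[OH:3]`. The starting molecule is a formamide whose nitrogen N2 carries an ethyl group, C5 next to nitrogen and C7 at the methyl end. H7 is one of the hydrogens on C7. O3 is the carbonyl oxygen on the formyl carbon C6. On the right stand ethene and a small molecule with a hydroxyl group on C6. Reading across the arrow, O3-H7 forms, C7-H7 breaks and C5-N2 breaks. C7-C5 rises to a double bond, N2-C6 rises to a double bond, and C6-O3 drops to a single bond.

What shape do the reacting atoms take at the saddle point? Going round from H7 through C7, C5, N2, C6 and O3 and back to H7, they form a ring of six atoms.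

What stands at the two ends of the path? The reactant end is a single molecule, and at the product end of the path the product molecules lie side by side in one complex.

How far has each bond come at the three places?

The Wiberg bond orders (IAO basis, at B3LYP-D3(BJ)/def2-SVP) of the bonds that change, each at the reactant end of the path, at the transition state and at the product end: O3-H7 0.00, 0.49, 0.79; C7-H7 0.96, 0.35, 0.03; C5-N2 0.98, 0.44, 0.01; C7-C5 1.02, 1.42, 2.00; N2-C6 1.24, 1.60, 1.86; C6-O3 1.74, 1.34, 1.12.

Do the three bonds that form or break go through their change evenly? By the computed bond orders, the synchronicity at the transition state is 0.95: it is counted only over the bonds that form or break (O3-H7, C7-H7 and C5-N2), not over those that only change their order, and 1 would mean that all of them have gone through the same share of their change in bond order.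

What do the atoms of the ring carry along the way?

The IAO charges on the named atoms, at B3LYP-D3(BJ)/def2-SVP, in e, each at the reactant end of the path, at the transition state and at the product end: H7 0.14, 0.29, 0.35; C7 -0.39, -0.49, -0.28; C5 -0.13, -0.11, -0.28; N2 -0.33, -0.43, -0.52; C6 0.30, 0.27, 0.24; O3 -0.47, -0.44, -0.46.

Which atom turns toward the positive side? H7 is the hydrogen that leaves the methyl carbon for the carbonyl oxygen, and among the named atoms H7 has become more positive by 0.15 e on the way to the transition state, more than any other.

Which atoms turn the other way? N2 is the amide nitrogen, placed between the ethyl carbon C5 and the formyl carbon C6. C7 is the carbon that gives up H7. In the calculation, among the named atoms N2 and C7 have become more negative on the way to the transition state, by 0.10 e and 0.10 e, more than any other.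

Does any atom pass through an extreme in the middle of the path? C7 begins as a methyl carbon and ends as a methylene end of ethene, and C7 is more negative at the transition state than at either end of the path: by 0.10 e than at the reactant end, by 0.21 e than at the product end.

How high is the climb to the six-membered ring? The calculation finds a barrier of 64.2 kcal/mol in electronic energy above the minimum at the reactant end of the path at ωB97M-V/def2-TZVP//B3LYP-D3(BJ)/def2-SVP in the gas phase.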